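Question: for the step `[H]/[N:3]=[CH:6]/[N:2]1N[CH:7]1C>>C[CH:7]1N[N:2]=[CH:6][NH:3]1`, which bonds change, what does the transition state look like, and how high is the barrier?

The answer begins with the drawn structures. The reactant `[H]/[N:3]=[CH:6]/[N:2]1N[CH:7]1C` holds a ring of three atoms: N2, a second nitrogen that bears a hydrogen, and C7. C7 carries a methyl group and a hydrogen. Outside the ring, N2 is bonded to C6, a carbon with one hydrogen, and C6 is drawn with a double bond to N3, which bears a hydrogen. The product `C[CH:7]1N[N:2]=[CH:6][NH:3]1` is a ring of five atoms in which C7 sits between the unlabelled nitrogen and N3.

Setting the two drawings side by side gives the list of changes. C7-N2 breaks. C7-N3 forms. N3-C6 drops to a single bond, and C6-N2 rises to a double bond. The four reacting atoms C7, N2, C6 and N3 form a ring of four atoms at the transition state. The methyl group and the unlabelled nitrogen stay on C7 on both sides.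

What would one expect from the structures alone? The forecaster reasoned that the opening of the small ring should make an easy rupture of the old bond to C7. It thought that the lone pair on N3 would push toward C7 while that bond gives way. The forecaster argued that the methyl group and the second ring nitrogen would stabilise partial positive charge on C7. It reasoned that N3 could approach only once the small ring had opened, so the new bond was expected to be somewhat the longer of the two at the saddle point. The forecaster concluded that the breaking bond should be the further along of the two by change in bond order. For the barrier, the forecaster judged that the geometric demand of reaching around the amidine unit would cost energy, but that the climb should be surmountable.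

Now the geometry of the saddle point. The calculation gives C7-N2 at 2.08 Å and C7-N3 at 2.52 Å at the transition state. On the breaking bond: the forecast of 2.05 Å for C7-N2 came out 0.03 Å too short, which counts as a hit. On the forming bond: the forecast of 2.15 Å for C7-N3 came out 0.37 Å too short.

How far has each bond come? A word on the quantities used: the charges are IAO charges and the bond orders are of Wiberg's kind, in the IAO basis, at B3LYP-D3(BJ)/def2-SVP on the data set's geometries. The calculation gives C7-N2 with a bond order of 0.44 at the transition state and C7-N3 with a bond order of 0.21. In terms of progress, C7-N2 has made 55% of its change in bond order, and C7-N3 has made 20% of its change in bond order. On the two changing bonds: the blind forecast that C7-N2 would be further along than C7-N3 at the transition state holds: at the transition state, C7-N2 is further along than C7-N3. The amidine unit between them shows N3-C6 with a bond order of 1.71 at the transition state and C6-N2 with a bond order of 1.29. Where does the charge sit on the three atoms of the migration? The calculation finds C7 with a charge of 0.12 e, N3 with a charge of -0.51 e and N2 with a charge of -0.31 e. On the position of the saddle point between the two sides: the two forming and breaking bonds have made 37% of their change in bond order on average, and this is an early transition state.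

Last come the energies. For these, the level is B3LYP-D3/TZVP in the gas phase and the energies are given in electronic energy, unless something else is named; a barrier is counted from the reactant as the data set optimised it on its own. The RGD1 data set gives the energies, at B3LYP-D3/TZVP; ours, on the set's geometries, are the bond orders and charges, at B3LYP-D3(BJ)/def2-SVP; the set assigned the saddle point to this reaction with a trained classifier, and it reports no path followed from it at a DFT level. The data set lists this step in the opposite direction: the side told here as the reactant is the one that it lists as the product, and the barrier told here is counted from the data set's own energies of the saddle point and of that side. The calculation gives a barrier in electronic energy at B3LYP-D3/TZVP in the gas phase (above the reactant as the data set optimised it on its own) that comes to 42.5 kcal/mol. On the barrier: the blind forecast of 28.0 kcal/mol for the barrier in electronic energy at B3LYP-D3/TZVP in the gas phase (above the reactant as the data set optimised it on its own) came out 14.5 kcal/mol too low. For the two sides compared, the calculation gives a reaction energy of -26.1 kcal/mol in electronic energy at B3LYP-D3/TZVP in the gas phase (between the molecules of the two sides, each as the data set optimised it on its own). For the back reaction, the calculation gives a reverse barrier in electronic energy at B3LYP-D3/TZVP in the gas phase (above the product as the data set optimised it on its own) that comes to 68.6 kcal/mol.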